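`O=C(c1cccc([C:2]#[N+:5][S-:6])c1)C(F)(F)F.C[CH:3]=[CH2:1]`

Look first at what sits on the reacting atoms. In every member C2 carries a benzene ring, N5 stands between C2 and S6, and S6 is the end atom, with a formal negative charge against the formal positive charge on N5. On the other molecule, propene, `[CH2:1]=[CH:3]C`, C3 carries the methyl group and C1 is the bare methylene end. The trifluoroacetyl member shows the whole change: `O=C(c1cccc([C:2]#[N+:5][S-:6])c1)C(F)(F)F.C[CH:3]=[CH2:1]>>C[C@@H:3]1[C:2](c2cccc(C(=O)C(F)(F)F)c2)=[N:5][S:6][CH2:1]1`. Two bonds form in the same step: C2-C3 is a new bond and S6-C1 is a new bond. As drawn, C2-N5 drops to a double bond and C3-C1 drops to a single bond. The drawn product holds a five-membered ring of one sulfur, one nitrogen and three carbons.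

What varies is one group on the benzene ring. It sits meta to C2, and none of the seven groups is bonded to a reacting atom. Three members join the ring through a carbonyl carbon: trifluoroacetyl, acetyl and methoxycarbonyl. The first two differ at the far end of the carbonyl, three fluorines against three hydrogens, and methoxycarbonyl has an oxygen in that place. Two members join the ring through oxygen. The methoxycarbonyloxy member, `COC(=O)Oc1cccc(C#[N+][S-])c1`, is the ester unit with an oxygen between it and the ring, and the ethoxy member, `CCOc1cccc(C#[N+][S-])c1`, is the ethyl group with an oxygen between it and the ring. Two members join through a saturated carbon: ethyl, `CCc1cccc(C#[N+][S-])c1`, and methoxymethyl, `COCc1cccc(C#[N+][S-])c1`, which has its oxygen one atom out from the ring methylene.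

How high is the barrier across these three groups, and what else moves from member to member along with it? What follows is electronic energy at ωB97M-V/def2-TZVP on geometries from B3LYP-D3(BJ)/def2-SVP in the gas phase wherever nothing else is named, with each barrier counted from the separated molecules. Take the two ketone members to begin with: the barrier in electronic energy above the separated molecules at ωB97M-V/def2-TZVP//B3LYP-D3(BJ)/def2-SVP in the gas phase for the trifluoroacetyl member, 9.2 kcal/mol, and that for the acetyl member, 10.2 kcal/mol, are about the same. For the two oxygen-linked members, the barrier in electronic energy above the separated molecules at ωB97M-V/def2-TZVP//B3LYP-D3(BJ)/def2-SVP in the gas phase for the methoxycarbonyloxy member, 9.5 kcal/mol, is lower than that for the ethoxy member, 11.8 kcal/mol. Setting a member joined through saturated carbon beside the ester, the barrier in electronic energy above the separated molecules at ωB97M-V/def2-TZVP//B3LYP-D3(BJ)/def2-SVP in the gas phase for the ethyl member, 10.8 kcal/mol, and that for the methoxycarbonyl member, 10.2 kcal/mol, are about the same. The one member still open comes out with a 10.2 kcal/mol barrier in electronic energy above the separated molecules at ωB97M-V/def2-TZVP//B3LYP-D3(BJ)/def2-SVP in the gas phase for the methoxymethyl member. Over all seven, the calculation spans a range of 2.6 kcal/mol between the lowest and the highest value of the barrier in electronic energy above the separated molecules at ωB97M-V/def2-TZVP//B3LYP-D3(BJ)/def2-SVP in the gas phase in the series.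

What does the transition state look like across the groups? Charges are IAO charges and bond orders are Wiberg bond orders in the IAO basis, at B3LYP-D3(BJ)/def2-SVP. The transition state is early in all seven members. How far have the new bonds come? The two forming bonds have made 27% of their change in bond order on average at the transition state of the trifluoroacetyl member, and the two forming bonds have made 28% of their change in bond order on average at the transition state of the ethoxy member. And how evenly do the bonds change? One member from each group gives a synchronicity of 0.97 at the transition state of the acetyl member, a synchronicity of 0.97 at the transition state of the methoxycarbonyloxy member and a synchronicity of 0.97 at the transition state of the ethyl member. What sits on the sulfur at that point? The calculation places 0.06 e on S6 at the transition state of the trifluoroacetyl member, 0.05 e on S6 at the transition state of the methoxycarbonyloxy member and 0.04 e on S6 at the transition state of the ethoxy member.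

Now the product side of the step. The carbonyl-linked members give a reaction energy for the trifluoroacetyl member of -54.6 kcal/mol in electronic energy between the separate, relaxed molecules of the two sides at ωB97M-V/def2-TZVP//B3LYP-D3(BJ)/def2-SVP in the gas phase, a reaction energy for the acetyl member of -53.3 kcal/mol in electronic energy between the separate, relaxed molecules of the two sides at ωB97M-V/def2-TZVP//B3LYP-D3(BJ)/def2-SVP in the gas phase and a reaction energy for the methoxycarbonyl member of -53.1 kcal/mol in electronic energy between the separate, relaxed molecules of the two sides at ωB97M-V/def2-TZVP//B3LYP-D3(BJ)/def2-SVP in the gas phase. The oxygen-linked pair brings a reaction energy for the methoxycarbonyloxy member of -53.3 kcal/mol in electronic energy between the separate, relaxed molecules of the two sides at ωB97M-V/def2-TZVP//B3LYP-D3(BJ)/def2-SVP in the gas phase and a reaction energy for the ethoxy member of -50.9 kcal/mol in electronic energy between the separate, relaxed molecules of the two sides at ωB97M-V/def2-TZVP//B3LYP-D3(BJ)/def2-SVP in the gas phase. The saturated-carbon pair brings a reaction energy for the ethyl member of -51.3 kcal/mol in electronic energy between the separate, relaxed molecules of the two sides at ωB97M-V/def2-TZVP//B3LYP-D3(BJ)/def2-SVP in the gas phase and a reaction energy for the methoxymethyl member of -52.1 kcal/mol in electronic energy between the separate, relaxed molecules of the two sides at ωB97M-V/def2-TZVP//B3LYP-D3(BJ)/def2-SVP in the gas phase. Does the reaction energy go along with the barrier here?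

Among the seven members, in every pair that differs in both, the lower barrier in electronic energy above the separated molecules at ωB97M-V/def2-TZVP//B3LYP-D3(BJ)/def2-SVP in the gas phase goes with the lower reaction energy between the separate, relaxed molecules of the two sides.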